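The reaction as drawn is `O1c2c([CH2:1][CH:6]=C(C)C)c(OC)ccc2CCC1=O.[N:2]1(C(c2ccccc2C1=O)=O)[O:7]>>[CH:6](=C(C)C)[CH:1]c1c2c(CCC(O2)=O)ccc1OC.C1(=O)[N:2]([OH:7])C(c2ccccc21)=O`. In the substrate, C1 is a methylene carbon joined to the benzene ring and to C6. C6 is doubly bonded to a carbon that bears two methyl groups. The ring also carries a methoxy group and the ring oxygen of a lactone. In the phthalimide oxyl, O7 is bonded to N2, and N2 stands between two carbonyl groups. C1-H1 breaks and H1-O7 forms. In kind, the step is a hydrogen atom transfer to the phthalimide N-oxyl radical.

The forecaster saw the drawings, the changing bonds, the method and what was asked, and no number. The forecaster judged C1 to be both benzylic and allylic, and it expected an unusually weak bond to H1. The forecaster reasoned that the two ortho substituents would hinder planarity of the benzylic system. It expected allylic delocalisation to do the main work of spreading the radical. It thought that the same neighbours would slightly hamper approach of the oxyl. The forecaster argued that the two acyl groups would make the oxyl electrophilic and the new oxygen-hydrogen bond comparatively strong. A clearly exothermic step should follow from these weak and strong bonds. The forecaster reasoned that little entropy would be lost because the partners would already be assembled. It expected the tightening of soft modes and the loss of zero-point energy to roughly offset each other, and it expected a small net increase over the electronic barrier. The forecaster concluded that the exothermicity would give a somewhat early transition state. H1 should then stand slightly closer to C1 than to O7.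

Values are gas-phase free energy (low modes after Grimme, 1 atm and 298 K), counted from the two partners' complex. A neural network potential named OrbMol v2 supplied energies and geometries. The potential aims to copy ωB97M-V/def2-TZVPD. A small network taught on similar steps at the potential's target DFT level corrected each electronic energy.

For the overall step, the calculation yields a reaction energy of -2.8 kcal/mol between the minima at either end, with the products together as one complex. The step faces a barrier that comes to 21.7 kcal/mol. The blind forecast of 10.5 kcal/mol for the barrier proved 11.2 kcal/mol too low. Just one starting arrangement and conformer of the partners was followed.

The geometries come next. Beside the transferred hydrogen, the carbon framework has C1-C6 measuring 1.50 Å in the path's first minimum, C1-C6 at 1.47 Å at the saddle and C1-C6 at 1.40 Å at the path's product end. On the oxyl side, the optimised structures have an N2-O7 separation of 1.25 Å at the path's reactant end, N2-O7 at 1.32 Å in the transition state and N2-O7 at 1.36 Å at the product end of the path. The bond to be broken has a C1-H1 distance of 1.09 Å at the reactant end and C1-H1 at 1.25 Å at the transition state. The forecast of 1.26 Å for C1-H1 turned out 0.01 Å too long. The new bond to hydrogen has H1-O7 measuring 0.98 Å at the product end of the path and H1-O7 at 1.33 Å at the saddle point. The guess of 1.29 Å for H1-O7 proved 0.04 Å too short. The drawing leaves out a hydrogen bond from the former H1 to a bridging oxygen, present at the end. The thermal terms come from the uncorrected potential.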